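`[Au+:1]<-1(<-[C:5](#[C:2]1c1c(c(c(S(=O)(=O)NC2CCCC2)cc1-c1csc(=O)[nH]1)C)[NH2:3])C)<-[P:4](C1CCCCC1)(C1CCCCC1)C1CCCCC1`

You asked what this step does to the molecule, and the quickest way in is to set aside what stays. The benzene ring keeps all its groups on both sides: a methyl group, a sulfonamide whose nitrogen carries a cyclopentyl ring, and a thiazolone, a five-membered ring with sulfur, nitrogen and a carbonyl. The methyl group on C5 stays too, and N3 carries two hydrogens throughout.

Here is the step: `[Au+:1]<-1(<-[C:5](#[C:2]1c1c(c(c(S(=O)(=O)NC2CCCC2)cc1-c1csc(=O)[nH]1)C)[NH2:3])C)<-[P:4](C1CCCCC1)(C1CCCCC1)C1CCCCC1>>[Au:1](<-[P:4](C1CCCCC1)(C1CCCCC1)C1CCCCC1)[C:2]1=[C:5](C)[NH2+:3]c2c1c(cc(c2C)S(=O)(NC1CCCC1)=O)-c1[nH]c(=O)sc1`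

Now read the left side. Au1 holds the alkyne C2-C5 side-on, C2 sits on the benzene ring, and N3 sits on the neighbouring ring carbon, with the methyl group on the carbon beyond it. The ligands on Au1 at the start include tricyclohexylphosphine. On the other side of the thiazolone-bearing carbon lies the carbon that carries C2.

What happens here is the attack of an ortho heteroatom on an aryl alkyne bound to gold. Read the right side next: C2, C5, N3 and two benzene carbons now make a new five-membered ring, an indole frame with Au1 on C2. As drawn, C5-N3 forms, and Au1-C5 breaks.

The source of both energies and geometries is a neural network potential, OrbMol v2. Keep the count of charge in mind as well: the whole bears one positive charge overall, and the counterion was left out.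

The drawing leaves the path open, and we can take it in questions. How far is N3 from C5 when the ring is closing? C5-N3 is 2.26 Å in the transition structure and 1.51 Å at the end. Does gold still hold C5 by then? Au1-C5 is 2.32 Å at the start, 2.63 Å at the saddle point and 3.01 Å at the end. Where does gold go instead? Au1-C2 passes from 2.31 Å through 2.14 Å at the saddle point to 2.08 Å. What becomes of the alkyne itself? C2-C5 is 1.22 Å at the start, 1.26 Å at the transition state and 1.34 Å at the end. And the angles at C2 and Au1? At the transition state the angle Au1-C2-C5 comes to 98°; it is 75° at the start and 122° at the end. The angle P4-Au1-C2 moves from 179° in the transition state to 177° at the end.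

OrbMol v2 was fitted to ωB97M-V/def2-TZVPD; a small network taught at this level on similar steps corrected the electronic energies. What does the closure cost, and where does it finish? Barriers count from the first minimum, in gas-phase electronic energy, save where noted. The step has to cross a 15.5 kcal/mol barrier in electronic energy. The barrier rests on one starting conformer. The same crossing carries a barrier that comes to 16.8 kcal/mol in free energy (298 K, one atmosphere, Grimme's treatment of low modes). The correction enters the electronic energy only, and the thermal terms are the potential's own. The electronic energies hold no zero-point energy. The second minimum sits 5.1 kcal/mol below the first in electronic energy. In free energy at 298 K, end minus start is -0.4 kcal/mol. The remaining steps of the cycle were not computed.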